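`C/[CH:9]=[C:7](\O)[CH:1]=O`

Four atoms, C1, H1, C7 and C9, make up the ring at the saddle point of the step `C/[CH:9]=[C:7](\O)[CH:1]=O>>C[C@@H:9]1[C:1](=O)[C@@H:7]1O`. Look at the two ends of the drawing. On the left is an open chain: C9 carries a methyl group and is double-bonded to C7, C7 carries a hydroxyl group and is joined to C1, and C1 is an aldehyde carbon that holds H1. On the right, C1, C7 and C9 are closed into a three-membered ring. C1 keeps its carbonyl oxygen, and C7 now holds the hydroxyl group and the former H1.

To get from one drawing to the other, C1-H1 breaks, C7-H1 forms, C1-C9 forms as a new bond, and C7-C9 drops to a single bond. All of that happens in one step, through that small ring.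

The saddle point and the minima on both sides were optimised at B3LYP-D3(BJ)/def2-SVP in gas phase. The other two levels, B3LYP/def2-SVP and M06-2X/def2-TZVP, are single points on those same structures. As a chemist who plans reactions, I ask two plain questions. How high is the pass over this saddle point? And how far does that number differ from level to level?

Energies are given in electronic energy at B3LYP-D3(BJ)/def2-SVP in the gas phase, unless something else is named, and a barrier is counted from the minimum at the reactant end of the path. The first change of level takes away the dispersion term. At B3LYP-D3(BJ)/def2-SVP, in electronic energy, the D3(BJ) dispersion term moves the barrier, counted from the minimum at the reactant end of the path, by 0.3 kcal/mol, which counts as about the same. The next change replaces both the density functional and the basis set. Set against B3LYP-D3(BJ)/def2-SVP, M06-2X/def2-TZVP//B3LYP-D3(BJ)/def2-SVP moves the barrier, counted from the minimum at the reactant end of the path, by 0.3 kcal/mol, which counts as about the same, both in electronic energy in the gas phase.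

Now for the barriers themselves, in the same order of levels. The step has to pass a 92.4 kcal/mol barrier in electronic energy above the minimum at the reactant end of the path at B3LYP-D3(BJ)/def2-SVP in the gas phase. Next comes a 92.1 kcal/mol barrier in electronic energy above the minimum at the reactant end of the path at B3LYP/def2-SVP//B3LYP-D3(BJ)/def2-SVP in the gas phase. The third entry is a 92.1 kcal/mol barrier in electronic energy above the minimum at the reactant end of the path at M06-2X/def2-TZVP//B3LYP-D3(BJ)/def2-SVP in the gas phase.

That leaves the two ends of the path, the open chain and the closed ring. How do they stand against each other? The calculation opens with a reaction energy of 35.7 kcal/mol in electronic energy between the minima at the two ends of the path at B3LYP-D3(BJ)/def2-SVP in the gas phase. Next comes a reaction energy of 35.7 kcal/mol in electronic energy between the minima at the two ends of the path at B3LYP/def2-SVP//B3LYP-D3(BJ)/def2-SVP in the gas phase. The third entry is a reaction energy of 32.8 kcal/mol in electronic energy between the minima at the two ends of the path at M06-2X/def2-TZVP//B3LYP-D3(BJ)/def2-SVP in the gas phase.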